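`COC(=O)O[C:7]1=[C:4](C)[CH2:1]S[CH2:6]1>>COC(=O)O[c:7]1[c:4](C)[cH:1]s[cH:6]1.[H][H]`

`COc1ccc([C:7]2=[C:4](C)[CH2:1]S[CH2:6]2)cc1>>COc1ccc(-[c:7]2[c:4](C)[cH:1]s[cH:6]2)cc1.[H][H]`

Taken from left to right as drawn, each of the two reactions is a loss of dihydrogen from a five-membered ring (a 1,4-elimination across the ring).

One change between the two structures: the group on C7, a methoxycarbonyloxy group bonded through its single-bonded oxygen in the methoxycarbonyloxy member, a 4-methoxyphenyl group bonded through a ring carbon in the 4-methoxyphenyl member. Left-hand side, for both: one molecule, a five-membered ring of sulfur and four carbons, with a double bond between C4 and C7, a methyl group on C4, and C1 and C6 as the two methylene carbons flanking the sulfur. Right-hand side, for both: two molecules, a thiophene ring carrying the member's group on C7, plus dihydrogen. New on the right: H1-H6, which forms. Gone from the left: H1-C1 and C6-H6, which break, taking one hydrogen from each carbon bonded to sulfur. Inside the ring, C1-C4 rises to a double bond, C7-C6 rises to a double bond and C4-C7 drops to a single bond. The changed group sits directly on an atom whose bonds change, on both sides: C7 is an end of C7-C6 and of C4-C7. Note to self: C7 is also next to C6, one of the two carbons giving up a hydrogen.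

A difference of 1.0 kcal/mol or less is too close to call; above that, the lower reaction energy is the more negative or less positive one; only the medium changes; the reaction energies stay electronic and at B3LYP-D3(BJ)/def2-SVP; reactants and products keep their gas-phase structures, and the solvent model is applied to these in a single-point calculation; one definition serves both members: right-hand side less left-hand side, taken between the separate, relaxed molecules of the two sides.

The methoxycarbonyloxy member's reaction energy in the gas phase amounts to 17.3 kcal/mol, the 4-methoxyphenyl member's to 16.4 kcal/mol: a difference of 0.9 kcal/mol, too close to call.

In a conductor-like polarizable continuum model of acetonitrile the reaction energy of the methoxycarbonyloxy member is 18.6 kcal/mol and that of the 4-methoxyphenyl member 16.8 kcal/mol, so that the 4-methoxyphenyl member lies 1.8 kcal/mol lower.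

The difference, the 4-methoxyphenyl member's reaction energy less the methoxycarbonyloxy member's, is what a formal exchange would cost or give: the 4-methoxyphenyl member's reaction forwards together with the methoxycarbonyloxy member's backwards.

The methoxycarbonyloxy member's reaction energy shifts by +1.3 kcal/mol between the gas phase and the conductor-like model of acetonitrile; the 4-methoxyphenyl member's shifts by +0.4 kcal/mol: the difference goes from -0.9 kcal/mol to -1.8 kcal/mol, a change of 0.9 kcal/mol.

The count for this class covers 247 pairs built from 215 reactions: 0.2 kcal/mol is the median size of a difference's change, 1.1 kcal/mol that of a reaction energy's shift; in eight pairs out of ten the change is 0.4 kcal/mol or less; for the 97 pairs that can be ranked in the gas phase, the ranking in the conductor-like model of acetonitrile is the same in 90, reversed in none and too close to call in 7; the pairs counted for the class include this pair.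

On a further pair from this class, the difference in the conductor-like model of acetonitrile can be put equal to the one in the gas phase, a rule that is off by 0.4 kcal/mol or less eight times out of ten; the lower member stays the lower in 90 of 97 pairs that can be ranked; for a single reaction energy the median shift is 1.1 kcal/mol: at least twice a difference's 0.2 kcal/mol; agreement between the two settings is counted; the accuracy of the continuum model is a separate matter.

This pair: a change of 0.9 kcal/mol in the difference, outside the 0.4 kcal/mol that covers eight pairs in ten; and a ranking is possible in the conductor-like model of acetonitrile (the 4-methoxyphenyl member lower) but not in the gas phase.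

How often such an estimate holds was counted on some computed cases of the class; for further cases it may hold less often.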